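Given `CCO[C@@H](C)[CH:8]=[O+:5][BH-:1](C)C>>CCO[C@@H](C)[CH2:8][O:5][B:1](C)C`, which bonds have to be made and broken, and how high is the barrier of the step? The step drawn here, read from left to right, is a hydride shift from boron to carbon in the Lewis adduct of a borane and a carbonyl compound. H1-C8 has to form and B1-H1 has to break. The reactant is the adduct of dimethylborane with an aldehyde whose carbonyl carbon, C8, is attached to a stereocentre. That stereocentre bears a methyl group, a hydrogen and an ethoxy group. B1 has four bonds, to two methyl groups, to H1 and to O5, and bears a formal negative charge. O5 is joined to B1 by a single bond and to C8 by a double bond, and bears a formal positive charge. C8 carries one hydrogen of its own. H1 passes from B1 to C8, and C8-O5 drops to a single bond. In the product, C8 is a methylene carbon whose two hydrogens include H1. O5 is a neutral oxygen with two single bonds, to C8 and to B1. B1 has three bonds, to two methyl groups and to O5, and bears no formal charge. Each barrier stands above the reactant at its lowest located minimum; the geometries are those optimised in the gas phase, and a solvent model enters by single-point energies on them; the barriers told here are electronic energies, all at B3LYP-D3(BJ)/def2-SVP. This step's barrier stands at 12.7 kcal/mol in the gas phase and at 14.3 kcal/mol in a conductor-like polarizable continuum model of toluene, a shift of +1.6 kcal/mol with the change of medium. Across the 257 steps counted in this class, the same change of medium shifts the barrier by +1.5 kcal/mol in the median, and by +1.1 kcal/mol to +1.9 kcal/mol in eight of ten; this step belongs to those counted and lies within that span. If a further step of this class is in question, its barrier in the gas phase plus 1.5 kcal/mol stands for the one in the conductor-like model of toluene, plus or minus 0.4 kcal/mol (so far does the span reach from its median); what the margin covers is the shift's spread among the counted steps, not a model's error. Taking this step as the case, 12.7 kcal/mol plus 1.5 kcal/mol is 14.2 kcal/mol; the barrier computed in the conductor-like model of toluene is 14.3 kcal/mol, a distance of 0.1 kcal/mol, inside the margin; without the 1.5 kcal/mol of the rule the gap is 1.6 kcal/mol.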